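What could the forecaster see? The structures, the list of bonds that change, the level and the medium. It saw nothing of the calculation itself. I start from the same place.

The reactant is `[H]/[N:6]=[C:5](\N)C[CH:3]([NH2:1])C=C`. C5 carries a doubly bonded N6 and an amino group. A methylene group links C5 to C3. C3 carries a vinyl group, the amino nitrogen N1 and the hydrogen H3. The product is `[H]/[N:1]=[C:3](\C=C)C[CH:5](N)[NH2:6]`. Now C3 is doubly bonded to N1 and sits next to the vinyl group. C5 is saturated and carries two nitrogens and the former H3.

I go through the bonds. C3-H3 breaks. C5-H3 forms. N1-H1 breaks. N6-H1 forms. C3-N1 rises to a double bond. C5-N6 drops to a single bond. Two hydrogens move, one between carbons, one between nitrogens. The reacting atoms form a ring of six atoms at the saddle point.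

Now the forecaster's line of thought. The forecaster reasoned that both transfers would have to happen in one event, since neither alone would give a neutral closed-shell product. It expected the product to sit above the reactant. It reasoned that the reactant would have its delocalization over two nitrogens, and that the conjugated product would recover only part of that. From this the forecaster inferred a late transition state. The forecaster judged the carbon-to-carbon shift to be the costly part. It thought that the transfer across the methylene group would force a tight arrangement with poor overlap, and that a hydrogen on carbon would not be acidic. The barrier should then be very high even with the nitrogen transfer helping. For the geometry, the forecaster pictured a forming C5-H3 bond stretched only moderately beyond its final length. It expected the forming N6-H1 bond to be closer to a normal length.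

I commit to that and move to the calculation. I take the geometry of the saddle point to begin with. The carbon end comes up now. The optimised structure has a C5-H3 distance of 1.77 Å at the transition state. The forecast of 1.40 Å for C5-H3 came out 0.37 Å too short. The breaking partner on the carbon side shows a C3-H3 distance of 1.52 Å. Then the nitrogen end. Here I find an N6-H1 distance of 1.08 Å, against an N6-H1 distance of 1.02 Å at the product end of the path. On this length, the blind forecast of 1.30 Å for N6-H1 at the transition state came out 0.22 Å too long. The bond that H1 leaves stands at an N1-H1 distance of 1.67 Å.

How far has each bond come? A convention is needed here: charges are IAO charges and bond orders are Wiberg bond orders in the IAO basis, at B3LYP-D3(BJ)/def2-SVP. On the nitrogen side, N6-H1 has made 79% of its change in bond order at the transition state, and N1-H1 has made 81% of its change in bond order. On the carbon side, C5-H3 has made 30% of its change in bond order, and C3-H3 has made 52% of its change in bond order. As for the sequence, along the path C5-H3 lags behind N6-H1, and along the path C3-H3 lags behind N1-H1. What moves in the imaginary mode? The saddle point has a single imaginary frequency of 969i cm-1. In that mode, of the stretching of the four forming and breaking bonds in the imaginary mode, C5-H3 makes up 53%. Next to it, of the stretching of the four forming and breaking bonds in the imaginary mode, C3-H3 makes up 37%. H3 itself carries a charge of 0.11 e on H3 at the reactant end of the path and a charge of -0.14 e on H3 at the transition state. I also note that on average the four forming and breaking bonds stand at 61% of their change in bond order. Where the saddle point lies on the path is the next question. The blind forecast that the transition state would be late holds: the transition state is late.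

The energy remains. The convention goes in front: barriers are counted from the minimum at the reactant end of the path; unless something else is named they are given in electronic energy, in the gas phase, at ωB97M-V/def2-TZVP//B3LYP-D3(BJ)/def2-SVP. The two ends of the path are separated by a reaction energy of 5.1 kcal/mol in electronic energy between the minima at the two ends of the path at ωB97M-V/def2-TZVP//B3LYP-D3(BJ)/def2-SVP in the gas phase. At the level of the geometry the climb comes out as a barrier of 59.6 kcal/mol in electronic energy above the minimum at the reactant end of the path at B3LYP-D3(BJ)/def2-SVP in the gas phase. A second functional gives a barrier of 67.9 kcal/mol in electronic energy above the minimum at the reactant end of the path at M06-2X/def2-TZVP//B3LYP-D3(BJ)/def2-SVP in the gas phase. The reference value is a barrier of 67.2 kcal/mol in electronic energy above the minimum at the reactant end of the path at ωB97M-V/def2-TZVP//B3LYP-D3(BJ)/def2-SVP in the gas phase. Against that height, the blind forecast of 56.0 kcal/mol for the barrier in electronic energy above the minimum at the reactant end of the path at ωB97M-V/def2-TZVP//B3LYP-D3(BJ)/def2-SVP in the gas phase came out 11.2 kcal/mol too low.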